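`CO[C:9]([O:5][CH2:1][C:7](c1cc(F)cc(F)c1)=[CH2:2])=[S:3]`

I begin with the ring: S3, C9, O5, C1, C7 and C2, six atoms, with S3 and C2 as the pair that has to bond. I write the step out and read it slowly. The step as drawn: `CO[C:9]([O:5][CH2:1][C:7](c1cc(F)cc(F)c1)=[CH2:2])=[S:3]>>CO[C:9](=[O:5])[S:3][CH2:2][C:7](c1cc(F)cc(F)c1)=[CH2:1]`

The step drawn here, read from left to right, is a concerted [3,3] rearrangement of an O-allylic thiono compound to the S-allylic thiolo compound.

Now the left side, atom by atom. C9 carries a methoxy group, a double bond to S3 and a single bond to O5. O5 is bonded to C1, a methylene carbon. C1 is bonded to C7. C7 carries an aryl ring with two fluorine atoms, and it has a double bond to C2, a methylene end. S3 and C2 share no bond in this drawing. That is the gap in the ring.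

Now the right side. S3-C2 forms. O5-C1 breaks. C9-O5 rises to a double bond. S3-C9 drops to a single bond. C1-C7 rises to a double bond. C7-C2 drops to a single bond. C2 now carries S3, and C1 is the methylene end of the double bond. The aryl ring stays on C7 and the methoxy group stays on C9, in both drawings. I commit to this reading of the bonds. At the saddle point the six atoms of the ring lie as a chair.

Energies come next: what follows is electronic energy at B3LYP-D3(BJ)/def2-SVP in the gas phase wherever nothing else is named, with each barrier counted from the minimum at the reactant end of the path. For the bonds, the charges are IAO charges and the bond orders are of Wiberg's kind, in the IAO basis.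

I take the computed path and look at S3-C2 and O5-C1. 2% of the way along the stretch of the path in which the bonds change the electronic energy at B3LYP-D3(BJ)/def2-SVP in the gas phase lies 16.0 kcal/mol above the minimum at the reactant end of the path; S3-C2 measures 2.83 Å (bond order 0.05), O5-C1 measures 1.48 Å (0.86).

Where does the transition state lie? 38% of the stretch of the path in which the bonds change lies before the transition state.

How high is it? The calculation finds a 26.4 kcal/mol barrier above the minimum at the reactant end of the path, in electronic energy at B3LYP-D3(BJ)/def2-SVP in the gas phase. Beside it the calculation has a 31.4 kcal/mol barrier above the minimum at the reactant end of the path, in electronic energy at ωB97M-V/def2-TZVP//B3LYP-D3(BJ)/def2-SVP in the gas phase.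

Is this transition state early, central or late? Early or late is judged here by the bond orders: on average the two forming and breaking bonds have come 42% of their way at the transition state (early under 40%, late over 60%), which makes it central; the place on the way, in per cent of the stretch, is a second measure.

The path runs in one stage.

Past the transition state, I return to S3-C2 and O5-C1. 74% of the way along the stretch of the path in which the bonds change the electronic energy at B3LYP-D3(BJ)/def2-SVP in the gas phase lies 16.2 kcal/mol above the minimum at the reactant end of the path; S3-C2 measures 2.23 Å (bond order 0.73), O5-C1 measures 2.26 Å (0.09). The point at 74% of that stretch is not the path's end: its energy stands 26.5 kcal/mol above the minimum at the product end of the path. I finish on a reaction energy of -10.3 kcal/mol between the minima at the two ends of the path, in electronic energy at B3LYP-D3(BJ)/def2-SVP in the gas phase.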